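`[CuH:3]<-1(<-[C]2N(c3c(cccc3C)C)C=CN2c2c(cccc2C)C)<-[CH2:4]=[CH:1]1Cn1nc(Cc2ccc(c(OC)c2)OC)c2c(cccc2)c1=O`

We begin with what stays the same on both sides of the board: C1-C4 stays joined, Cu3-C4 stays, and the methylene on C1 still leads to the same nitrogen of a benzene-fused ring that carries a carbonyl and a dimethoxybenzyl group. None of that ring system touches the metal, and we can set it aside for now. Here is the step in full: `[CuH:3]<-1(<-[C]2N(c3c(cccc3C)C)C=CN2c2c(cccc2C)C)<-[CH2:4]=[CH:1]1Cn1nc(Cc2ccc(c(OC)c2)OC)c2c(cccc2)c1=O>>[Cu:3]([CH2:4][CH2:1]Cn1c(c2ccccc2c(n1)Cc1cc(OC)c(OC)cc1)=O)<-[C]1N(C=CN1c1c(cccc1C)C)c1c(cccc1C)C`. What happens here is the shift of a hydride from copper to the inner carbon of a bound alkene. Let us read the left side. At the start Cu3 bears a dixylyl imidazolylidene carbene. Cu3 also holds H3 as a hydride, and it holds the alkene C1-C4 side-on. C4 is the terminal methylene of that alkene, and C1 is the inner carbon, carrying one hydrogen of its own and the chain to the ring nitrogen. On the right side, the alkene is gone, Cu3 sits on C4 as an alkyl, and C1 has become a methylene that holds the former H3. By the drawing, C1-H3 forms, and Cu3-H3 and Cu3-C1 break. Before we draw any shape, we set down the method. Structures and energies rest on a neural network potential, OrbMol v2; the potential was trained to reproduce ωB97M-V/def2-TZVPD, and geometries and energies carry a correction from a small network, which learned at that level from related steps but from none that leave copper on the end carbon. The drawing leaves several things open, and we take them in turn. Which carbon ends up on copper, and who decided that? The direction of addition was set by the drawing and not found by the calculation, and the direction with Cu3 on C1 is not told here. Does any other part of the molecule get a turn? No other reactive group of the molecule was tried. Which spin state do we write down? The complex was taken as a singlet throughout. Now we follow the hydrogen as it leaves the metal. Cu3-H3 runs from 1.56 Å in the reactant form to 1.62 Å at the saddle point, and at the saddle point C1-H3 comes to 1.57 Å. Does Cu3-C1 let go by the time the hydrogen is in flight? Cu3-C1 is 2.05 Å both in the reactant form and at the saddle point. We turn to the alkene carbons. In the reactant form C1-C4 is 1.38 Å, at the transition state 1.45 Å. What can we write for the shape in the product form? Bond lengths at the end are not given, as too few were checked. That leaves the energies for the last corner of the board. Energies are gas-phase electronic energy, counted from the starting form. The climb costs a barrier of 14.1 kcal/mol. One starting conformer underlies the barrier. The second minimum sits 17.2 kcal/mol below the first. Our ledger then closes with 31.3 kcal/mol for the reverse step. Zero-point energy is missing from the electronic energies, and a hydrogen moves in this step.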